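`Br[C:2]([CH:8]=[CH2:7])=[CH2:3].C1CC1[CH:4]=[O:6]>>Br[C:2]1=[CH:8][CH2:7][O:6][C@@H:4](C2CC2)[CH2:3]1`

`Br[C:2]([CH:8]=[CH2:7])=[CH2:3].C[CH:4]=[O:6]>>C[C@H:4]1[CH2:3][C:2](Br)=[CH:8][CH2:7][O:6]1`

The two reactions drawn here belong to one class: read from left to right, each is a hetero-Diels-Alder reaction of a diene with a heterodienophile.

The single change between the two structures is the group on C4: a three-membered carbon ring in the cyclopropyl member, a methyl group in the methyl member. The diene is a bromobutadiene in both, a four-carbon chain running C3, C2, C8, C7, with double bonds between C3 and C2 and between C8 and C7, and the bromine on C2. The heterodienophile is an aldehyde, cyclopropanecarbaldehyde in the cyclopropyl member and acetaldehyde in the methyl member. Its carbonyl group is made up of C4 and O6, and C4 also carries one hydrogen and the varied group. For both members, C3-C4 forms and C7-O6 forms. No bond breaks outright as drawn. C3-C2 drops to a single bond, C8-C7 drops to a single bond, C4-O6 drops to a single bond, and C2-C8 rises to a double bond. The varied group therefore sits directly on a reacting atom, the carbon of the new C3-C4 bond. Each product is a six-membered ring of C2, C8, C7, O6, C4 and C3, with one ring oxygen, bromine on C2, and cyclopropyl or methyl on the stereocentre C4.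

The energies in both media rest on the geometries optimised in the gas phase; the numbers compared are electronic energies at B3LYP-D3(BJ)/def2-SVP; either member's barrier starts from the separated molecules; a gap is called only where it is larger than 1.0 kcal/mol. In the gas phase one finds a barrier of 22.3 kcal/mol for the cyclopropyl member and of 20.0 kcal/mol for the methyl member, a gap of 2.3 kcal/mol with the methyl member as the lower. The cyclopropyl member's barrier stands at 23.5 kcal/mol and the methyl member's at 21.9 kcal/mol in a conductor-like polarizable continuum model of acetonitrile; the gap is 1.6 kcal/mol, and the lower barrier is the methyl member's. The barriers move by +1.2 kcal/mol for the cyclopropyl member and by +1.9 kcal/mol for the methyl member between the gas phase and the conductor-like model of acetonitrile; with its sign, as the methyl member's barrier less the cyclopropyl member's, the gap reads -2.3 kcal/mol and then -1.6 kcal/mol: a move of 0.7 kcal/mol. For the 501 pairs counted in this class, which 513 reactions make up, 0.9 kcal/mol is the median size of a barrier's move and 0.6 kcal/mol that of a gap's; eight of ten gaps move by 1.3 kcal/mol or less; of the 350 pairs whose gap is called in the gas phase, the order in the conductor-like model of acetonitrile is the same in 322, the reverse in none and too close to call in 28; this pair is one of those counted. As for a further pair of this class, what the gap is in the gas phase serves as the estimate in the conductor-like model of acetonitrile, and eight of ten stay within 1.3 kcal/mol of that; against a gap's 0.6 kcal/mol, a barrier's own median move is 0.9 kcal/mol: more, but not twice as much; these numbers are on the change of medium alone, not on how true the continuum model is. Worked on this pair: a move of 0.7 kcal/mol, within the allowance of 1.3 kcal/mol; the methyl member has the lower barrier in the gas phase and in the conductor-like model of acetonitrile alike: the order holds.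

How often such an estimate holds was counted on some computed cases of the class; for further cases it may hold less often.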